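The acetyl(methyl)amino member: `CC(=O)N(C)[C:8](C)(C)[C:1](=O)[N:2]=[N+:7]=[N-:6]>>CC(=O)N(C)[C:8](C)(C)[N:2]=[C:1]=O.[N:7]#[N:6]`

The trifluoroacetyl member: `C[C:8](C)(C(=O)C(F)(F)F)[C:1](=O)[N:2]=[N+:7]=[N-:6]>>C[C:8](C)(C(=O)C(F)(F)F)[N:2]=[C:1]=O.[N:7]#[N:6]`

Taken from left to right as drawn, each of the two reactions is a Curtius rearrangement.

Both reactions share one frame: a single molecule on the left-hand side, in which the quaternary carbon C8 carries two methyl groups and the carbonyl carbon C1, and C1 is bonded to the azide chain N2, N7, N6. On the right-hand side of each reaction stand two molecules: an isocyanate, in which N2 links C8 to C1 and C1 keeps its oxygen, and dinitrogen, made up of N7 and N6. The right-hand side has one bond that the left-hand side lacks: C8-N2 forms. Two bonds are gone: C8-C1 breaks and N2-N7 breaks. C1-N2 rises to a double bond, and N7-N6 rises to a triple bond. The one group that differs is the fourth substituent on C8. In the acetyl(methyl)amino member it is the acetyl(methyl)amino group, bonded to C8 through its nitrogen; in the trifluoroacetyl member it is the trifluoroacetyl group, bonded to C8 through its carbonyl carbon. On the left-hand and right-hand sides alike, this group stands directly on C8, an atom whose bonds change.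

A reaction energy is, for both members, the difference between the separate, relaxed molecules of the two sides, left-hand side subtracted from right-hand side; the four reaction energies are electronic energies, computed at B3LYP-D3(BJ)/def2-SVP; reaction energies are ranked with their signs, the more negative being the lower, and not ranked at 1.0 kcal/mol or less apart; the structures of reactants and products were optimised once, in the gas phase, and both media use them.

In the gas phase the reaction energy of the acetyl(methyl)amino member is -44.1 kcal/mol and that of the trifluoroacetyl member -44.2 kcal/mol: too close to call, the difference being 0.1 kcal/mol.

Taken in a conductor-like polarizable continuum model of acetonitrile, the reaction energy is -41.4 kcal/mol in the acetyl(methyl)amino member's case and -44.2 kcal/mol in the trifluoroacetyl member's; the two differ by 2.8 kcal/mol, with the trifluoroacetyl member the lower.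

Run the trifluoroacetyl member's reaction forwards and the acetyl(methyl)amino member's backwards, on paper: the energy of that exchange is the trifluoroacetyl member's reaction energy less the acetyl(methyl)amino member's.

On going from the gas phase to the conductor-like model of acetonitrile the reaction energy of the acetyl(methyl)amino member shifts by +2.7 kcal/mol, the one of the trifluoroacetyl member by 0.0 kcal/mol; that takes the difference from -0.1 kcal/mol to -2.8 kcal/mol: a change of 2.7 kcal/mol.

Within the class (297 counted pairs from 203 reactions), signs aside, the median is 0.6 kcal/mol for a reaction energy's shift and 0.4 kcal/mol for a difference's change, and 0.9 kcal/mol bounds the change in eight pairs out of ten; for the 148 pairs that can be ranked in the gas phase, the ranking in the conductor-like model of acetonitrile is the same in 124, reversed in none and too close to call in 24; this pair is one of the pairs counted for the class.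

Given a further pair from this class, carry the difference in the gas phase over unchanged; eight times out of ten the difference in the conductor-like model of acetonitrile lies within 0.9 kcal/mol of that; in 124 of the 148 ranked pairs the lower member stays the same; single reaction energies are shifted more, but less than twice as much: 0.6 kcal/mol against 0.4 kcal/mol in the median; agreement between the two settings is counted; the accuracy of the continuum model is a separate matter.

Held against that rule, this pair's difference changes by 2.7 kcal/mol, outside the rule's 0.9 kcal/mol; in the gas phase no lower member can be named, while in the conductor-like model of acetonitrile the trifluoroacetyl member lies lower.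

How often such an estimate holds was counted on some computed cases of the class; for further cases it may hold less often.

B3LYP-D3(BJ)/def2-SVP puts the gas-phase reaction energies too high: on the same geometries ωB97M-V/def2-TZVP gives -53.2 kcal/mol for the acetyl(methyl)amino member and -53.8 kcal/mol for the trifluoroacetyl member.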